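Notes for later. Start at the reactant end of the path, before any bond has started to change, and keep the labelled reaction in view: `C[C:8]#[N+:9][N-:4][C:5](c1ccccc1Cl)=[O:6]>>C[c:8]1[n:9][n:4][c:5](-c2ccccc2Cl)[o:6]1`. As drawn, from left to right, this step is a ring closure of an N-acyl nitrile imine to a 1,3,4-oxadiazole.

The reactant is an open chain of five labelled atoms, read from one end: C8, N9, N4, C5, O6. C8 carries a methyl group and is triple-bonded to N9. N9 has the formal positive charge, and N4, bonded to it, has the formal negative charge. N4 is singly bonded to C5, the carbon of the acyl group, and C5 is double-bonded to O6. The two ends of the chain are C8 and O6, so these are the atoms that have to meet.

Now the groups at those atoms. On the C8 end there is the methyl group and nothing else. On the other end, C5 holds N4, O6 and a benzene ring, attached through one ring carbon. The chlorine stands on the neighbouring ring carbon, the ortho position. O6 has C5 as its one neighbour and carries no group. N9 and N4 carry no group either.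

The product is a neutral five-membered ring that holds two carbons, two nitrogens and one oxygen. The methyl group is still on C8 and the chlorophenyl ring is still on C5. The formal charges on N9 and N4 are gone.

Then the bonds, written with localised double bonds in the ring. One new bond forms: C8-O6 closes the ring. No bond breaks as drawn. Three bonds change their order. C5-O6 drops to a single bond. N4-C5 rises to a double bond. C8-N9 goes from the triple bond of the reactant to a double bond in the ring. O6 starts with one neighbour and ends between C5 and C8. C8 starts with two neighbours, the methyl carbon and N9, and ends with three, the new one being O6.

Energies are electronic, at B3LYP-D3(BJ)/def2-SVP in the gas phase, counted from the minimum at the reactant end of the path; how far a bond has come means the share made of its change in Wiberg bond order between the path's two ends. This step's barrier is 6.3 kcal/mol and its reaction energy -33.6 kcal/mol. The saddle point has C8-O6 at 2.32 Å (bond order 0.20). The 44 steps of its class, computed alike, have a median of 16% for how far the forming bond has come at the saddle point, and eight of ten lie between 16% and 17%; here it is 15%: this step lies at the lower edge of that span, within a point of its end. Cut in two at their median reaction energy, -31.9 kcal/mol, these steps stand so: the more downhill half has its saddle points at a median of 16%, the other half at 17%: within a point of each other: in this class the two halves do not part; this step is of the more downhill half. Three classes computed alike, in the order of their median reaction energies, each with that median and with the median of how far the bonds have come at its saddle points: this step's own class, 44 steps: -31.9 kcal/mol, 16%; 245 steps of the kind a [2+2] cycloaddition of two ketenes to a 4-alkylidene beta-lactone (the diketene type): -30.7 kcal/mol, 33%; 528 steps of the kind a [1,5]-sigmatropic hydrogen shift: -3.2 kcal/mol, 49%. On a next step of this step's class allow for one point to either side of the class's median: eight of ten or more of its steps lie within that. On the same geometries the more reliable ωB97M-V/def2-TZVP gives this step a reaction energy of -41.7 kcal/mol. At ωB97M-V/def2-TZVP the median reaction energy for this step's class would be about -41 kcal/mol in place of -31.9 kcal/mol.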